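Notes to self, on this step: `C[C:3](=[O:6])/[CH:8]=[C:4](/[N+](=O)[O-])[CH3:5]>>C/[C:3]([OH:6])=[CH:8]/[C:4]([N+](=O)[O-])=[CH2:5]`.

On seeing these structures, the forecaster thought of a cyclic arrangement running through H5, C5, C4, C8, C3 and O6, with the double bonds shifting along the chain in concert as H5 moved across. The step drawn here, read from left to right, is a [1,5] sigmatropic shift of hydrogen from a methyl group, cis to the carbonyl group, to the oxygen of an enone or enal, giving a dienol.

Reading the drawing first. C5 is the methyl carbon on C4, and C4 also carries the nitro group. C8 links C4 to C3, and C3 carries O6 and the other methyl group. H5-C5 breaks and H5-O6 forms. In the same step, going by the drawn structures, C5-C4 rises to a double bond, C4-C8 drops to a single bond, C8-C3 rises to a double bond and C3-O6 drops to a single bond.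

Now the forecaster's route to a barrier. The forecaster reasoned that H5 would have to sit roughly midway between two heavy atoms held apart by the loop. It also argued that a carbon-hydrogen bond would be given up for a weaker overall arrangement. Both points should push the barrier up. The forecaster then expected two features to pull it down. It reasoned that the nitro group on C4 should draw electron density away from C5 and loosen the bond to H5. It also reasoned that the hydroxyl of the product could reach a nitro oxygen, which should pull the product down and the transition state with it. Against this, the forecaster assumed that the keto form would stay more stable than the enol, so the step should cost some energy overall. The forecaster concluded with one figure for the barrier and one for each of the two stretching bonds. It judged that H5 should sit near the middle of its path, so the transition state should count as central.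

Over to the calculation. Here the level is ωB97M-V/def2-TZVP//B3LYP-D3(BJ)/def2-SVP in the gas phase, energies are told in enthalpy and a barrier is measured from the reactant at its lowest located minimum, save where something else is named.

The climb comes out as a barrier that comes to 28.3 kcal/mol in enthalpy above the reactant at its lowest located minimum at ωB97M-V/def2-TZVP//B3LYP-D3(BJ)/def2-SVP in the gas phase. The blind forecast of 32.0 kcal/mol for the barrier in enthalpy above the reactant at its lowest located minimum at ωB97M-V/def2-TZVP//B3LYP-D3(BJ)/def2-SVP in the gas phase came out 3.7 kcal/mol too high.

For the step as a whole, the calculation has a 10.2 kcal/mol reaction energy in enthalpy between the reactant and the product, each at its lowest located minimum at ωB97M-V/def2-TZVP//B3LYP-D3(BJ)/def2-SVP in the gas phase.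

Geometry next. The bond that breaks shows an H5-C5 distance of 1.10 Å at the reactant end of the path and an H5-C5 distance of 1.39 Å at the transition state. The forecast of 1.38 Å for H5-C5 came out 0.01 Å too short, which counts as a hit.

On the oxygen side, the computed path has an H5-O6 distance of 0.97 Å at the product end of the path and an H5-O6 distance of 1.25 Å at the transition state. The forecast of 1.27 Å for H5-O6 came out 0.02 Å too long, which counts as a hit.

Now the electronic side of the same structure. Charges are IAO charges and bond orders are Wiberg bond orders in the IAO basis, at B3LYP-D3(BJ)/def2-SVP.

The two bonds to the moving hydrogen show an H5-O6 bond order of 0.42 at the transition state and an H5-C5 bond order of 0.42. Along the carbon chain, the optimised structure has a C5-C4 bond order of 1.36 and a C4-C8 bond order of 1.43. On the carbonyl side stand a C8-C3 bond order of 1.30 and a C3-O6 bond order of 1.45.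

For the moving hydrogen itself, the charges are a charge of 0.16 e on H5 at the reactant end of the path and a charge of 0.27 e on H5 at the transition state. The oxygen that receives it has a charge of -0.39 e on O6 at the reactant end of the path and a charge of -0.40 e on O6 at the transition state.

What remains is the look of the path and of its saddle point. The path runs in one stage. H5-O6 stands at 51% of its change in bond order at the transition state, and H5-C5 stands at 56% of its change in bond order. On average the two forming and breaking bonds stand at 53% of their change in bond order, and the step has a synchronicity of 0.96 at the transition state. At the transition state, H5-C5 and H5-O6 are about equally far along. The blind forecast that the transition state would be central holds: this is a central transition state.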